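Question: for the addition of `NC(=O)OO` to `C=CC` giving `C[C@@H](CC(N)=O)OO`, how high is the barrier, how long are the changing bonds to oxygen at the saddle point, and where does the transition state stand between the two sides?

The forecaster could see the drawn structures, the bonds that change, and the method and medium to be used; it saw no energy, no length and no bond order. The labelled reaction is `N[C:9](=O)[O:2]O.C[CH:7]=[CH2:3]>>C[C@H:7]([O:2]O)[CH2:3][C:9](N)=O`. Read off the drawing, C9 is the carbonyl carbon that carries the amino group, and O2 is the oxygen between C9 and the hydroxyl oxygen. C3 is the methylene end of the alkene, and C7 is the alkene carbon that bears the methyl group. Between reactants and product, C3-C9 forms, C7-O2 forms and C9-O2 breaks, while C7-C3 drops to a single bond. The reacting atoms C9, O2, C7 and C3 make up a ring of four atoms at the transition state.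

The forecaster reasoned that an exchange among four centres would offer poorly aligned orbitals for the overlap that the ring needs, so it expected a barrier above that of ordinary cycloadditions. It thought that the nitrogen on C9 would feed electron density into the carbonyl group and should make C9-O2 easier to stretch. It pictured O2 as taking on negative character and going to C7, which it judged to be the carbon that could best bear positive charge beside the methyl group. The forecaster argued that this polarisation would soften the barrier somewhat, but that it could not remove the handicap of the four-membered arrangement. For the geometry it expected C9-O2 to be stretched beyond its normal length though not cleaved, and it expected the new C7-O2 contact to be long still and the longer of the two. It assumed that the breaking and forming bonds would each stand roughly in the middle of their change, so it guessed a central transition state.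

Bond orders (Wiberg, IAO basis) and IAO charges are ours, at B3LYP-D3(BJ)/def2-SVP on the geometries of the RGD1 data set. The saddle point and the energies are that set's own: electronic energies at B3LYP-D3/TZVP in the gas phase, each side as the set optimised it, each molecule on its own. The set assigned the saddle point to this reaction with a trained classifier, and it reports no path followed from it at a DFT level.

The geometry comes before the energies. For the breaking bond, the optimised saddle point has a C9-O2 distance of 1.66 Å at the transition state. On this bond, the forecast of 1.95 Å for C9-O2 is 0.29 Å longer than the calculated value. The oxygen's new partner is C7, and the same structure shows a C7-O2 distance of 1.99 Å. The forecast of 2.05 Å for C7-O2 is 0.06 Å longer than the calculated value and counts as a hit. The carbon-carbon contact of the ring appears with a C3-C9 distance of 1.92 Å.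

The next question is how far each bond has changed in the picture at the saddle point. In terms of bond order, C3-C9 has made 49% of its change in bond order, and C7-O2 has made 36% of its change in bond order. For the bond to be broken, C9-O2 has made 43% of its change in bond order. Over all three, the three forming and breaking bonds have made 43% of their change in bond order on average. The alkene bond is found with a bond order of 1.34 for C7-C3, and the four-membered ring as a whole has a synchronicity of 0.92 at the transition state. As to the position between the two sides, the blind forecast that the transition state would be central holds: this is a central transition state.

Now the energies. The step as written has a reaction energy that comes to -17.1 kcal/mol. The way back meets a reverse barrier above the product that comes to 66.2 kcal/mol. In the forward direction the calculation gives a barrier above the separate reactants that comes to 49.1 kcal/mol. Regarding that height, the blind forecast of 44.0 kcal/mol for the barrier lies 5.1 kcal/mol under the calculated value.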